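Let us start with what is drawn on the board. The diene `CC[C:6]1=[CH:8][CH:5]=[CH:1]C1` is a five-membered ring whose diene carbons run C6, C8, C5, C1; C6 bears the ethyl group, and C1 bears only hydrogen. The alkene `N#C/[CH:2]=[CH:3]/Cl` carries the cyano group on C2 and the chlorine on C3. C6-C3 forms and C1-C2 forms, giving the bicyclic product `CC[C@@:6]12[CH:8]=[CH:5][C@@H:1](C1)[C@@H:2](C#N)[C@@H:3]2Cl`. In the drawn product C8-C5 rises to a double bond, while C6-C8, C5-C1 and C2-C3 drop to single bonds. At the saddle point the reacting atoms form a ring of six atoms, and its shape is exo.

What would one say from the structures alone? The forecaster reasoned that the ring keeps the diene ready for the addition, so that no cost of aligning it should arise. It reasoned that the cyano group pulls electron density out of the alkene and that the ethyl group donates into the diene, which should help the pairing. The forecaster thought that the ethyl group on C6 meeting the chlorine on C3 would cost something on the way up, so the barrier should lie somewhat above that of the parent diene with a simple alkene of this kind. The forecaster expected a strongly negative reaction energy, since two pi bonds would be traded for two sigma bonds, and it thought that the substituents around the new quaternary carbon would take a little of that back.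

Now we need a convention: barriers are counted from the separated molecules; unless something else is named they are given in electronic energy, in the gas phase, at ωB97M-V/def2-TZVP//B3LYP-D3(BJ)/def2-SVP. For this saddle point we get a 14.1 kcal/mol barrier in electronic energy above the separated molecules at ωB97M-V/def2-TZVP//B3LYP-D3(BJ)/def2-SVP in the gas phase. On the height, the blind forecast of 17.0 kcal/mol for the barrier in electronic energy above the separated molecules at ωB97M-V/def2-TZVP//B3LYP-D3(BJ)/def2-SVP in the gas phase was 2.9 kcal/mol too high. The other side of the step shows a reaction energy in electronic energy between the separate, relaxed molecules of the two sides at ωB97M-V/def2-TZVP//B3LYP-D3(BJ)/def2-SVP in the gas phase that comes to -33.4 kcal/mol. The blind forecast of -32.0 kcal/mol for the reaction energy in electronic energy between the separate, relaxed molecules of the two sides at ωB97M-V/def2-TZVP//B3LYP-D3(BJ)/def2-SVP in the gas phase was 1.4 kcal/mol too high, which counts as a hit.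

The same saddle point can be quoted in other kinds of energy. With the vibrations at rest counted in, we have a 15.9 kcal/mol barrier in electronic energy with zero-point energy above the separated molecules at ωB97M-V/def2-TZVP//B3LYP-D3(BJ)/def2-SVP in the gas phase. Next comes a 15.1 kcal/mol barrier in enthalpy above the separated molecules at ωB97M-V/def2-TZVP//B3LYP-D3(BJ)/def2-SVP in the gas phase. The free energy of activation is the difference in free energy between the saddle point and the starting molecules, thermal and entropic terms included, at a stated temperature and standard state. Here the calculation gives a 29.4 kcal/mol barrier in free energy (harmonic, 1 atm) above the separated molecules at ωB97M-V/def2-TZVP//B3LYP-D3(BJ)/def2-SVP in the gas phase. Treating the low modes differently, we write a 29.7 kcal/mol barrier in free energy (low modes after Grimme, 1 atm) above the separated molecules at ωB97M-V/def2-TZVP//B3LYP-D3(BJ)/def2-SVP in the gas phase. Changing the standard state leaves us with a 27.5 kcal/mol barrier in free energy (harmonic, 1 M) above the separated molecules at ωB97M-V/def2-TZVP//B3LYP-D3(BJ)/def2-SVP in the gas phase.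

Then the level: with the saddle point and the minima on both sides kept as optimised at B3LYP-D3(BJ)/def2-SVP, the barrier in electronic energy above the separated molecules in the gas phase comes to 8.6 kcal/mol at B3LYP-D3(BJ)/def2-SVP, 8.0 kcal/mol at B3LYP-D3(BJ)/6-31G(d), 10.9 kcal/mol at M06-2X/6-311+G(d,p), 6.3 kcal/mol at PBE0-D3(BJ)/def2-SVP and 14.1 kcal/mol at ωB97M-V/def2-TZVP. Last, the medium: going from the gas phase to the SMD (solvation model based on density) continuum model of acetonitrile at B3LYP-D3(BJ)/def2-SVP, in electronic energy, moves the barrier, counted from the separated molecules, by 0.8 kcal/mol, which counts as about the same, and going from the gas phase to the SMD (solvation model based on density) continuum model of toluene at B3LYP-D3(BJ)/def2-SVP, in electronic energy, raises the barrier, counted from the separated molecules, by 1.3 kcal/mol.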